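Groups at the reacting atoms, straight from the drawing: in `COc1cccc([N:1]2[CH2:8][C:2]2(C#N)C#N)c1>>COc1cccc([N+:1](=[CH2:8])[C-:2](C#N)C#N)c1` N1 carries an aryl ring, C2 carries two cyano groups, and C8 is a methylene carbon with two hydrogens. The step drawn here, read from left to right, is a ring opening of an aziridine to an azomethine ylide. The left side is an aziridine, a three-membered ring of N1, C2 and C8. N1 is joined to both ring carbons, which share the bond C2-C8. N1 has three single bonds, two inside the ring and one to the aryl ring. That aryl ring is a benzene ring with a methoxy group meta to N1: one ring carbon stands between the carbon bearing N1 and the carbon bearing the methoxy oxygen. C2 has four single bonds, to N1, to C8 and to the two cyano carbons, and it bears no hydrogen. C8 has N1, C2 and its two hydrogens as neighbours. The reactant carries no formal charge anywhere. Across the arrow the aryl ring, its methoxy group, both cyano groups and both hydrogens on C8 stay as drawn. In this step C2-C8 breaks, so the three-membered ring opens and no new ring appears. N1-C8 rises to a double bond. The bond from N1 to C2 stays in place, so the product is an open chain of C8, N1 and C2. New in it are the double bond at the methylene end, a formal positive charge on N1 and a formal negative charge on C2, which now has three neighbours: N1 and the two cyano carbons. The geometries come from B3LYP-D3(BJ)/def2-SVP; the barriers, electronic energies in the gas phase, count from the reactant at its lowest located minimum. This step's barrier is 24.0 kcal/mol at B3LYP-D3(BJ)/def2-SVP and 31.9 kcal/mol at ωB97M-V/def2-TZVP: it moves by +7.9 kcal/mol. For that change the class's median is +8.1 kcal/mol over 57 steps computed alike; eight of ten lie between +7.3 kcal/mol and +8.3 kcal/mol; this step lies inside that span. A next step of this class computed alike: its barrier at B3LYP-D3(BJ)/def2-SVP plus the class's median, give or take 0.8 kcal/mol, is what to expect at ωB97M-V/def2-TZVP: it held in eight of ten or more of these steps. Tried on this step: 32.1 kcal/mol expected, 31.9 kcal/mol found at ωB97M-V/def2-TZVP: off by 0.2 kcal/mol, inside the allowance.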